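`CC[C:8]#[N+:6][CH2-:7].C[C:3](C)=[CH:2][N+](=O)[O-]>>CC[C:8]1=[N:6][CH2:7][C@@H:2]([N+](=O)[O-])[C:3]1(C)C`

`CC[C:8]#[N+:6][CH2-:7].C[C:3](C)=[CH:2]C(F)(F)F>>CC[C:8]1=[N:6][CH2:7][C@@H:2](C(F)(F)F)[C:3]1(C)C`

The pair shown is made of two reactions of a single class: each time, from left to right as drawn, a 1,3-dipolar cycloaddition of a nitrile ylide to an alkene.

A single group separates the two structures: the nitro member carries a nitro group where the trifluoromethyl member carries a trifluoromethyl group. The left-hand side of each reaction holds two molecules. One is the same nitrile ylide in both members: an ethyl group on the nitrile carbon C8, then N6 with a positive formal charge, then the methylene end C7 with a negative formal charge. The other is the alkene, in which C3 bears two methyl groups and C2 bears one hydrogen and the varied group. The right-hand side of each reaction holds one molecule, and that molecule contains a five-membered ring. Two bonds stand there that the left-hand side lacks: C8-C3 forms, and C7-C2 forms. C3-C2 drops to a single bond. The triple bond at the nitrogen has become a double bond, and the two formal charges of the ylide are gone. On the left-hand side the varied group sits on C2 as an alkene carbon, on the right-hand side on C2 as a ring carbon: on each side, directly on an atom whose bonds change.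

The level B3LYP-D3(BJ)/def2-SVP and electronic energy are common to the four reaction energies; a difference of 1.0 kcal/mol or less is too close to call; above that, the lower reaction energy is the more negative or less positive one; one definition serves both members: right-hand side less left-hand side, taken between the separate, relaxed molecules of the two sides; the structures of reactants and products were optimised once, in the gas phase, and both media use them.

In the gas phase, -70.5 kcal/mol is computed as the reaction energy of the nitro member, -72.2 kcal/mol as that of the trifluoromethyl member; the two differ by 1.7 kcal/mol, with the trifluoromethyl member the lower.

In a conductor-like polarizable continuum model of toluene the nitro member shows a reaction energy of -70.0 kcal/mol, the trifluoromethyl member one of -71.7 kcal/mol: a difference of 1.7 kcal/mol, and the trifluoromethyl member lies lower.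

The trifluoromethyl member's reaction energy less the nitro member's equals the energy of an exchange on paper, in which the trifluoromethyl member's reaction runs forwards and the nitro member's backwards.

The nitro member's reaction energy shifts by +0.5 kcal/mol between the gas phase and the conductor-like model of toluene; the trifluoromethyl member's shifts by +0.5 kcal/mol; the difference is -1.7 kcal/mol both times: unchanged to the tenth.

For this class the count runs over 328 pairs, which draw on 315 reactions: this change of medium shifts a reaction energy by 0.3 kcal/mol and the difference within a pair by 0.2 kcal/mol, median sizes; in eight pairs out of ten the difference changes by at most 0.3 kcal/mol; 225 pairs can be ranked in the gas phase, and in the conductor-like model of toluene the ranking is unchanged in 220, reversed in none and lost, as too close, in 5; this pair is one of the pairs counted for the class.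

For one more pair from the class, no correction is applied: the difference in the gas phase is taken over in the conductor-like model of toluene, and eight times out of ten that misses by 0.3 kcal/mol or less; of the 225 ranked pairs the ranking survives in 220; a difference changes by 0.2 kcal/mol in the median, a reaction energy on its own shifts by 0.3 kcal/mol: more, though not twice as much; the accuracy of the continuum model is not what these counts test.

In this pair the difference is the same to the tenth at both settings, within the rule's 0.3 kcal/mol; the trifluoromethyl member stays the lower member, in the gas phase and in the conductor-like model of toluene.

How often such an estimate holds was counted on some computed cases of the class; for further cases it may hold less often.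

With the geometries unchanged, a better level, ωB97M-V/def2-TZVP, gives gas-phase reaction energies of -78.5 kcal/mol for the nitro member and -78.4 kcal/mol for the trifluoromethyl member. By those values the two reaction energies are too close to rank. In toluene, by the same solvent shifts as above, they become -78.0 kcal/mol for the nitro member and -77.9 kcal/mol for the trifluoromethyl member, so there the two reaction energies are too close to rank.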